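How high does the barrier lie? Take the drawings first, and hold the energies for later. Each shows the passage of two linked aromatic rings through one plane. Every drawing joins a pyrrole ring through its nitrogen to a second five-membered ring. The coordinates and energies stem from a neural network potential named OrbMol v2.

Here is `C[CH2:6][c:9]1[c:5](-[n:3]2[c:8](C)cc[c:2]2[CH3:1])[n:7](-[c:4]2ccc(cc2Cl)Cl)nc1C(=O)NC1CCCCC1`, compound P, where N3-C5 links the pyrrole to a pyrazole ring. Of the four atoms beside the axis of compound P, C2 bears a methyl group, C8 bears a methyl group, N7 bears an aryl ring and C9 bears a methylene carbon. That aryl ring on N7 holds two chlorines, and the methylene carbon on C9 belongs to an ethyl group.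

Next comes `c1n[n:17]([c:11](-[n:14]2[c:16](cc[c:18]2[CH3:10])C)[c:13]1C#N)-[c:12]1cccc([cH:15]1)Cl`, compound Q, where N14-C11 links the pyrrole to a pyrazole ring. Of the four atoms beside the axis of compound Q, C13 bears a cyano group, N17 bears an aryl ring, C18 bears a methyl group and C16 bears a methyl group. The aryl ring here holds one chlorine.

Last is `n1[nH]nnc1-c1ccccc1-c1ccc(Cn2[c:19](CO)[c:24](-[n:22]3[c:23](C)cc[c:20]3[CH3:25])[n:21]c2CCC)cc1`, compound R, where N22-C24 links the pyrrole to an imidazole ring. Next to the axis of compound R, C20 bears a methyl group, C23 bears a methyl group, C19 bears a methylene carbon and N21 is bare. The methylene carbon on C19 carries a hydroxyl group. The molecules differ in more than the groups beside the axis. Compound P has a cyclohexyl amide on its pyrazole ring, while compound R has a propyl chain on its imidazole ring and a benzyl arm ending in a phenyl ring and a tetrazole.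

How do the barriers rank? Walk through each rotation in turn, reading the ring edges as pairs.

At the top of the barrier C2 of compound P faces C9 and C8 faces N7. Numbers mean gas-phase electronic energy, counted from the first minimum. The path of this molecule gives a 37.6 kcal/mol barrier for compound P. One starting conformer of each molecule was followed. In the starting form the angle between the two ring planes of compound P is about 80°, at the top of the barrier 10°, in the final form about 70°. N7-C4 of compound P turns as well on the way. Find H1 on the methyl group at C2 and H6 on the ethyl group at C9. At the top of the barrier, where C2 of compound P meets C9, H1···H6 is down to 1.91 Å. The end minus the start of compound P comes to 0.9 kcal/mol, and the two count as level.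

At the top of the barrier C18 of compound Q faces N17 and C16 faces C13. The second path brings a climb of 32.0 kcal/mol to the saddle point for compound Q. The twist of one ring against the other of compound Q is about 70° in the starting form, 13° at the top of the barrier and about 70° in the final form. The group joined through N17-C12 of compound Q turns as well. Find H10 on the methyl group at C18, and C15 between C12 and the carbon bearing chlorine. At the top of the barrier, where C18 of compound Q meets N17, H10···C15 is down to 2.49 Å. The end of compound Q lies at 0.1 kcal/mol against the start, which counts as level. The potential imitates ωB97M-V in def2-TZVPD.

Going through the plane brings C20 of compound R past N21 and C23 past C19. The third path brings a climb of 16.2 kcal/mol to the saddle point for compound R. At the top of the barrier the twist of one ring against the other of compound R comes to 4°; it is about 75° in the starting form and about 70° in the final form. H25 belongs to the methyl group at C20. On the edge where C20 of compound R faces N21, the closest contact at the top of the barrier is H25···N21 at 2.51 Å. The end of compound R lies at 0.0 kcal/mol against the start, which counts as level. Each molecule has one located transition state here, and more may exist. Now set the three climbs side by side. The barriers rise in the order compound R, compound Q, compound P.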